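Take the reaction as drawn and read off what stands at the reacting atoms: `[cH:11]1[cH:4][n:7][n:2][cH:3][n:8]1.C[Si](C)(C)[C:1](C)=[CH2:6]>>C[Si](C)(C)[C@@:1]1(C)[C@H:3]2[N:2]=[N:7][C@H:4]([CH:11]=[N:8]2)[CH2:6]1`. As drawn, from left to right, this step is a Diels-Alder reaction of an azine with an alkene.

What is the ring partner? The azine is `[cH:11]1[cH:4][n:7][n:2][cH:3][n:8]1`, a six-membered ring of three carbon atoms and three nitrogen atoms. Where do the nitrogens stand? N7 and N2 are neighbours, and N8 stands on its own between C3 and C11. Each ring carbon carries one hydrogen and no other group. C3 therefore has two nitrogen neighbours, N2 and N8, while C4 has the nitrogen N7 on one side and the carbon C11 on the other.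

And the alkene? It is `[CH2:6]=[C:1](C)[Si](C)(C)C`. C6 is a methylene end with two hydrogens. C1 carries a methyl group and a trimethylsilyl group, so a silicon atom is bonded straight to a reacting carbon.

Which ring atoms react? C3 and C4, which lie across the ring from each other, with N7 and N2 on one side and C11 and N8 on the other. Two bonds form. C4-C6 forms between the ring carbon next to C11 and the methylene end. C3-C1 forms between the ring carbon flanked by two nitrogens and the carbon with the two groups.

What happens to the bonds already there? At C4, C4-N7 drops to a single bond and C11-C4 drops to a single bond. At C3, N2-C3 drops to a single bond and C3-N8 drops to a single bond. N7-N2 rises to a double bond, and C11-N8 rises to a double bond. In the alkene, C6-C1 drops to a single bond.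

What is new in the product? It is bicyclic: three bridges of two atoms each link C3 and C4, one through N2 and N7, one through N8 and C11, one through C1 and C6. C1 now bears the methyl group, the trimethylsilyl group, C3 and C6.

In this class two molecules meet at the saddle point; level, geometries and harmonic frequencies: B3LYP-D3(BJ)/def2-SVP; ideal gases, 298.15 K, 1 atm each; barriers count from the separated molecules. The Gibbs free energy of activation is the electronic barrier plus the changes in zero-point energy and thermal enthalpy, plus the entropy term, which is minus the temperature times the change in entropy. The barrier goes from 13.0 kcal/mol in electronic energy to 29.4 kcal/mol in free energy: by +16.4 kcal/mol. Two molecules become one unit at the saddle point, so free motion turns into vibration: the entropy term alone comes to +15.5 kcal/mol. Four in five of 223 counted reactions of the class show a correction from +15.1 kcal/mol to +17.0 kcal/mol, median +16.0 kcal/mol; here it lies inside that range. Among these reactions a correction of +16.0 kcal/mol brought the electronic barrier to the one in free energy, within a margin of 1.0 kcal/mol, in at least four cases in five. Here: 13.0 kcal/mol plus 16.0 kcal/mol makes 29.0 kcal/mol, against 29.4 kcal/mol computed: 0.4 kcal/mol apart, inside the margin.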